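`C=C/[CH:4]=[N+:9](/C)[O-:2].C/[CH:6]=[N:7]/C`

C4-N7 and O2-C6 are the bonds to be made in `C=C/[CH:4]=[N+:9](/C)[O-:2].C/[CH:6]=[N:7]/C>>C=C[C@@H:4]1[N:9](C)[O:2][C@H:6](C)[N:7]1C`, while C4-N9 and N7-C6 each drop to a single bond. The step drawn here, read from left to right, is a 1,3-dipolar cycloaddition of a nitrone to an imine. On the left stands the nitrone, in which C4 is double-bonded to N9. C4 carries one hydrogen and a vinyl group, and N9 carries a methyl group and O2. N9 bears the formal positive charge and O2 the formal negative one. Its partner is the imine, in which C6 carries one hydrogen and a methyl group, and N7, double-bonded to C6, carries a methyl group. On the right stands one neutral molecule, built on a saturated ring of five atoms that runs C4, N9, O2, C6, N7 and back to C4. In that ring O2 is bonded to N9 and to C6, and N7 is bonded to C4 and to C6. Both ring nitrogens bear a methyl group, and the product carries no formal charges. C4, with its vinyl group and one hydrogen, and C6, with its methyl group and one hydrogen, are stereocentres, each with its configuration specified in the drawing. The energies are electronic, in the gas phase; a reaction energy is the difference between the separate, relaxed molecules of the two sides; the geometries come from B3LYP-D3(BJ)/def2-SVP and stay the same at both levels. For this step the calculation gives a reaction energy of -15.0 kcal/mol at B3LYP-D3(BJ)/def2-SVP and of -7.1 kcal/mol at B3LYP-D3(BJ)/def2-TZVP; the shift is +7.9 kcal/mol. Within the class, over 73 counted steps, the median shift is +7.7 kcal/mol, with eight of ten between +6.9 kcal/mol and +9.6 kcal/mol; among those counted, this step lies inside that span. Given a further step of the class, the class's rule gives its reaction energy at B3LYP-D3(BJ)/def2-TZVP as the one at B3LYP-D3(BJ)/def2-SVP plus 7.7 kcal/mol, allowing 1.9 kcal/mol (how far the span above reaches from its median); such a margin covers the move from one level to the other and says nothing of the error left at the second. Worked on this step, -15.0 kcal/mol plus 7.7 kcal/mol makes -7.3 kcal/mol, where B3LYP-D3(BJ)/def2-TZVP gives -7.1 kcal/mol, 0.2 kcal/mol away, inside the margin. B3LYP-D3(BJ)/def2-TZVP puts this step's reaction energy too high: on the same geometries ωB97M-V/def2-TZVP gives -20.7 kcal/mol.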